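`O=[S:6]1(=O)[CH2:5][CH:7]=[CH:4][C@@H:8]1c1ccco1`

Notes to self on what "the barrier" means, with one sulfur ring as the case.

The reactant is a five-membered ring. S6 carries two oxygens and sits between two carbons: C5, a plain methylene, and C8, which bears a furan ring and is a stereocentre as drawn. C7 and C4 hold the ring's double bond, with C7 next to C5 and C4 next to C8. The reaction as drawn: `O=[S:6]1(=O)[CH2:5][CH:7]=[CH:4][C@@H:8]1c1ccco1>>O=[S:6]=O.c1coc(/[CH:8]=[CH:4]\[CH:7]=[CH2:5])c1`. As drawn, from left to right, this step is a cheletropic loss of sulfur dioxide from a 3-sulfolene to a diene. Reading across the arrow, C5-S6 and C8-S6 break, C5-C7 rises to a double bond, C4-C8 rises to a double bond, and C7-C4 drops to a single bond. Sulfur leaves with both its oxygens, and the four ring carbons stay behind as a chain.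

How high is the saddle point of this step? From which point is that height counted? How far does the number move when the same geometries go to another level, and when a medium surrounds them?

Energies are given in electronic energy at ωB97M-V/def2-TZVP//B3LYP-D3(BJ)/def2-SVP in the gas phase, unless something else is named, and a barrier is counted from the reactant at its lowest located minimum. For this step the calculation finds a 33.1 kcal/mol barrier in electronic energy above the reactant at its lowest located minimum at ωB97M-V/def2-TZVP//B3LYP-D3(BJ)/def2-SVP in the gas phase.

Only one molecule goes in, so there are no partners to separate. The path does have a minimum at its reactant end, and that is a starting point of its own. Seen from that minimum, the saddle point stands at a 33.1 kcal/mol barrier in electronic energy above the minimum at the reactant end of the path at ωB97M-V/def2-TZVP//B3LYP-D3(BJ)/def2-SVP in the gas phase.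

Now the level, with the geometries left untouched. The barrier in electronic energy above the reactant at its lowest located minimum in the gas phase, always with the saddle point and the minima on both sides as optimised at B3LYP-D3(BJ)/def2-SVP, comes to 17.0 kcal/mol at B3LYP-D3(BJ)/def2-SVP, 28.2 kcal/mol at M06-2X/6-31G(d), 27.1 kcal/mol at ωB97X-D/def2-SVP, 32.1 kcal/mol at ωB97X-D/def2-TZVP and 33.1 kcal/mol at ωB97M-V/def2-TZVP. Each of the others can also be held against the level of the geometry. Set against B3LYP-D3(BJ)/def2-SVP, M06-2X/6-31G(d)//B3LYP-D3(BJ)/def2-SVP raises the barrier, counted from the reactant at its lowest located minimum, by 11.2 kcal/mol, both in electronic energy in the gas phase. Next in line, set against B3LYP-D3(BJ)/def2-SVP, ωB97X-D/def2-SVP//B3LYP-D3(BJ)/def2-SVP raises the barrier, counted from the reactant at its lowest located minimum, by 10.1 kcal/mol, both in electronic energy in the gas phase. Last of the three, set against B3LYP-D3(BJ)/def2-SVP, ωB97X-D/def2-TZVP//B3LYP-D3(BJ)/def2-SVP raises the barrier, counted from the reactant at its lowest located minimum, by 15.1 kcal/mol, both in electronic energy in the gas phase.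

What does a surrounding medium do to the barrier? There are two media here, each in two models. Going from the gas phase to a conductor-like polarizable continuum model of acetonitrile at B3LYP-D3(BJ)/def2-SVP, in electronic energy, raises the barrier, counted from the reactant at its lowest located minimum, by 1.4 kcal/mol. With the other model of that medium, going from the gas phase to the SMD (solvation model based on density) continuum model of acetonitrile at B3LYP-D3(BJ)/def2-SVP, in electronic energy, raises the barrier, counted from the reactant at its lowest located minimum, by 1.3 kcal/mol. Then the second medium. Going from the gas phase to a conductor-like polarizable continuum model of toluene at B3LYP-D3(BJ)/def2-SVP, in electronic energy, moves the barrier, counted from the reactant at its lowest located minimum, by 0.8 kcal/mol, which counts as about the same. In its other model, going from the gas phase to the SMD (solvation model based on density) continuum model of toluene at B3LYP-D3(BJ)/def2-SVP, in electronic energy, moves the barrier, counted from the reactant at its lowest located minimum, by 0.5 kcal/mol, which counts as about the same.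

Where does the step end? At sulfur dioxide, `O=S=O`, and the diene `[CH2:5]=[CH:7]/[CH:4]=[CH:8]\c1ccco1`, with the furan ring on C8. The path closes with a reaction energy in electronic energy between the minima at the two ends of the path at B3LYP-D3(BJ)/def2-SVP in the gas phase that comes to 0.8 kcal/mol. Beside it stands a reaction energy in electronic energy between the minima at the two ends of the path at ωB97M-V/def2-TZVP//B3LYP-D3(BJ)/def2-SVP in the gas phase that comes to 14.4 kcal/mol.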